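A: Three bonds have to be dealt with in `CC[C@@H:5](CC(=O)OC)[C:3](=O)[CH:6]=[N+:7]=[N-:8]>>CC[C@@H:5](CC(=O)OC)[CH:6]=[C:3]=O.[N:7]#[N:8]`: C5-C6 forms, C5-C3 breaks and C6-N7 breaks.

B: What stays in place around them?

A: C5 keeps its ethyl group, its hydrogen and the methylene that carries the ester group. C3 keeps its oxygen. C3-C6 rises to a double bond and N7-N8 to a triple bond, and N7 and N8 leave as a molecule of nitrogen.

B: So C5 ends on C6, and C3 stands between C6 and the oxygen.

A: The step drawn here, read from left to right, is a Wolff rearrangement.

B: Where does the saddle point come from?

A: It was optimised at B3LYP-D3(BJ)/def2-SVP, along with the minima on both sides. Every other level here is a single point on those geometries.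

B: Then two things are open. How high is the climb over this saddle point, and how far does the number differ from level to level?

A: We need a common footing. Barriers are counted from the reactant at its lowest located minimum; unless something else is named they are given in electronic energy, in the gas phase, at B3LYP-D3(BJ)/def2-SVP.

B: What does going to B3LYP/6-31G(d) do to the barrier?

A: In electronic energy in the gas phase, the change from B3LYP-D3(BJ)/def2-SVP to B3LYP/6-31G(d)//B3LYP-D3(BJ)/def2-SVP lowers the barrier, counted from the reactant at its lowest located minimum, by 3.4 kcal/mol.

B: And B3LYP-D3(BJ)/6-31G(d), which carries the dispersion term on the same basis set?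

A: In electronic energy in the gas phase, the change from B3LYP-D3(BJ)/def2-SVP to B3LYP-D3(BJ)/6-31G(d)//B3LYP-D3(BJ)/def2-SVP lowers the barrier, counted from the reactant at its lowest located minimum, by 2.6 kcal/mol.

B: Now another functional on another basis set: what does PBE0-D3(BJ)/def2-TZVP do?

A: In electronic energy in the gas phase, the change from B3LYP-D3(BJ)/def2-SVP to PBE0-D3(BJ)/def2-TZVP//B3LYP-D3(BJ)/def2-SVP moves the barrier, counted from the reactant at its lowest located minimum, by 0.9 kcal/mol, which counts as about the same.

B: And what does ωB97X-D/def2-TZVP do?

A: In electronic energy in the gas phase, the change from B3LYP-D3(BJ)/def2-SVP to ωB97X-D/def2-TZVP//B3LYP-D3(BJ)/def2-SVP lowers the barrier, counted from the reactant at its lowest located minimum, by 5.5 kcal/mol.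

B: Those are the shifts. What are the barriers themselves, taken in the same order of levels?

A: With the saddle point and the minima on both sides kept as optimised at B3LYP-D3(BJ)/def2-SVP, the barrier in electronic energy above the reactant at its lowest located minimum in the gas phase comes to 41.9 kcal/mol at B3LYP-D3(BJ)/def2-SVP, 38.5 kcal/mol at B3LYP/6-31G(d), 39.3 kcal/mol at B3LYP-D3(BJ)/6-31G(d), 41.0 kcal/mol at PBE0-D3(BJ)/def2-TZVP and 36.4 kcal/mol at ωB97X-D/def2-TZVP.

B: Now the two ends of the step. How do `CC[C@H](C=C=O)CC(=O)OC` and `N#N`, as separate molecules, stand against the reactant `CC[C@@H](CC(=O)OC)C(=O)C=[N+]=[N-]`?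

A: The calculation has a -20.9 kcal/mol reaction energy in electronic energy between the separate, relaxed molecules of the two sides at B3LYP-D3(BJ)/def2-SVP in the gas phase.

B: And the other levels, in the same order as before?

A: Next comes a -25.9 kcal/mol reaction energy in electronic energy between the separate, relaxed molecules of the two sides at B3LYP/6-31G(d)//B3LYP-D3(BJ)/def2-SVP in the gas phase. Then stands a -21.8 kcal/mol reaction energy in electronic energy between the separate, relaxed molecules of the two sides at B3LYP-D3(BJ)/6-31G(d)//B3LYP-D3(BJ)/def2-SVP in the gas phase. The fourth entry is a -23.1 kcal/mol reaction energy in electronic energy between the separate, relaxed molecules of the two sides at PBE0-D3(BJ)/def2-TZVP//B3LYP-D3(BJ)/def2-SVP in the gas phase. The step closes with a -29.8 kcal/mol reaction energy in electronic energy between the separate, relaxed molecules of the two sides at ωB97X-D/def2-TZVP//B3LYP-D3(BJ)/def2-SVP in the gas phase.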